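Let us begin with what the forecaster thought on seeing the structures: the two new bonds should be matched in polarity. To put names on the board, partner A is `CC[C:3](C)=[C:8]=O`, which bears C3 and C8, and partner B is `[CH2:1]=[O:7]`, which bears C1 and O7. We draw the product beside them, and it holds a four-membered ring. Two bonds must form, C3-C1 and C8-O7, while C3-C8 drops to a single bond and C1-O7 drops to a single bond.

The forecaster reasoned that C8, at the middle of the cumulated system, should be the electrophilic site. It reasoned that O7 would reach C8 through its lone pairs, while C3 would attack C1. The forecaster expected the lone-pair attack on C8 to lead, so C8-O7 should be the shorter contact at the transition state and C3-C1 should still be long. The forecaster thought that the quaternary centre taking shape at C3 would slow that closure. The forecaster argued that a carbonyl oxygen would be a reluctant nucleophile here, and it concluded that this reluctance should fix the height of the barrier. The forecaster concluded that the energy released on ring formation and that barrier would make the transition state central.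

Now we go to the calculation, and we take the structure of the path before any energy. The path runs in one stage, and its saddle point carries a single imaginary frequency of 503i cm-1. What do the two contacts measure there? The optimised structure has C3-C1 measuring 2.17 Å at the transition state. The forecast of 2.20 Å for C3-C1 was 0.03 Å too long, which counts as a hit. The contact to the oxygen comes to C8-O7 measuring 1.98 Å. The forecast of 1.80 Å for C8-O7 was 0.18 Å too short. Going on along the path, we arrive at C3-C1 measuring 1.55 Å at the product end of the path and C8-O7 measuring 1.37 Å. How does the imaginary mode divide the motion between the two contacts? Of the stretching of the two forming bonds in the imaginary mode, C8-O7 makes up 74%.

For a second ruler we take the electrons: the charges are IAO charges and the bond orders are of Wiberg's kind, in the IAO basis, at B3LYP-D3(BJ)/def2-SVP. The new bonds stand at a bond order of 0.36 for C3-C1 at the transition state and a bond order of 0.30 for C8-O7. On the partners' original bonds we read a bond order of 1.33 for C3-C8 and a bond order of 1.43 for C1-O7. How far have the new bonds come? C3-C1 stands at 35% of its change in bond order, and C8-O7 stands at 27% of its change in bond order. By this measure the forecast that the attack on C8 would lead does not hold, although C8-O7 is indeed the shorter contact. The two forming bonds have made 31% of their change in bond order on average, with a synchronicity of 0.88 at the transition state. That brings us to the look of the saddle point as a whole. The blind forecast that the transition state would be central does not hold: the saddle point is early.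

We turn to the energies, with one line on the board: what follows is electronic energy with zero-point energy at ωB97X-D/def2-SVP on geometries from B3LYP-D3(BJ)/def2-SVP in the gas phase wherever nothing else is named, with each barrier counted from the complex of the two partners. What does it cost to bring the two molecules into the shapes they have at the saddle point? The first bill is 18.2 kcal/mol of electronic energy to distort partner A into its transition-state shape at B3LYP-D3(BJ)/def2-SVP in the gas phase. The second bill is 7.1 kcal/mol of electronic energy to distort partner B into its transition-state shape at B3LYP-D3(BJ)/def2-SVP in the gas phase. Against these two stands an electronic interaction energy of -4.3 kcal/mol between the two distorted partners at the transition state at B3LYP-D3(BJ)/def2-SVP in the gas phase. The 18.2 kcal/mol of electronic energy to distort partner A, the 7.1 kcal/mol of electronic energy to distort partner B and the electronic interaction energy of -4.3 kcal/mol between them add up to the barrier of 21.0 kcal/mol in electronic energy above the separated molecules at B3LYP-D3(BJ)/def2-SVP in the gas phase. Across the whole step the calculation arrives at a reaction energy of -36.0 kcal/mol in electronic energy with zero-point energy between the minima at the two ends of the path at ωB97X-D/def2-SVP//B3LYP-D3(BJ)/def2-SVP in the gas phase. And how high is the climb from the complex? The climb comes out as a barrier of 30.0 kcal/mol in electronic energy with zero-point energy above the complex of the two partners at ωB97X-D/def2-SVP//B3LYP-D3(BJ)/def2-SVP in the gas phase. The blind forecast of 27.0 kcal/mol for the barrier in electronic energy with zero-point energy above the complex of the two partners at ωB97X-D/def2-SVP//B3LYP-D3(BJ)/def2-SVP in the gas phase was 3.0 kcal/mol too low.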